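We begin with what the forecaster could see: two structures, the bonds that change, the level, the medium and the question. It could see no number of the calculation, and at this point on the board neither can we. So we stay with the drawing for a while.

On the board stands the step: `FC(F)(F)[C:4]([CH:8]=[CH2:1])=[CH2:9].O=C1C=C(F)C(=O)[CH:3]=[CH:5]1>>O=C1C=C(F)C(=O)[C@H:3]2[CH2:9][C:4](C(F)(F)F)=[CH:8][CH2:1][C@@H:5]12`. As drawn, from left to right, this step is a Diels-Alder reaction. Partner A is `[CH2:1]=[CH:8][C:4](=[CH2:9])C(F)(F)F`, which bears C1, C4, C8 and C9, and partner B is `O=C1[CH:5]=[CH:3]C(=O)C(F)=C1`, which bears C3 and C5.

Let us read the atoms slowly. In partner A the chain runs C1, C8, C4, C9, with double bonds at C1-C8 and C4-C9, and the trifluoromethyl group stands on C4. Partner B is a six-membered ring with two carbonyl groups and one fluorine, and C5-C3 is the ring double bond whose carbons carry hydrogen. The bonds C1-C5 and C9-C3 form. C1-C8, C4-C9 and C5-C3 each drop to a single bond, and C8-C4 rises to a double bond. So a new six-membered ring closes, fused to the ring of partner B.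

Now we follow the forecaster. The forecaster reasoned that the trifluoromethyl group on C4 should lower the donor character of the diene and raise the barrier. It reasoned that partner B should act as a strong acceptor, with its fluorine pulling further density out. The forecaster thought the polar help would be real but limited. It argued that bringing two molecules together should add an entropy cost to the free energy. The forecaster concluded with one figure for the barrier in free energy.

The forecaster reasoned that the trifluoromethyl group should make C9 less nucleophilic and leave C1 the richer end. It expected C1-C5 to be the shorter bond and C9-C3 the longer one. The forecaster judged that the weakened diene would temper the energy released. It expected the transition state to stand central on the path.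

Now we turn to the energies. Unless the sentence names something else, read every energy as free energy (harmonic, 1 atm) at ωB97M-V/def2-TZVP on geometries from B3LYP-D3(BJ)/def2-SVP in the gas phase and every barrier as measured from the separated molecules. Both partners enter the electronic account of the saddle point: the 19.0 kcal/mol of electronic energy to distort partner A, the 8.6 kcal/mol of electronic energy to distort partner B and the electronic interaction energy of -22.5 kcal/mol between them add up to the barrier of 5.1 kcal/mol in electronic energy above the separated molecules at B3LYP-D3(BJ)/def2-SVP in the gas phase. For the full climb the calculation gives a barrier of 27.4 kcal/mol in free energy (harmonic, 1 atm) above the separated molecules at ωB97M-V/def2-TZVP//B3LYP-D3(BJ)/def2-SVP in the gas phase. The blind forecast of 22.5 kcal/mol for the barrier in free energy (harmonic, 1 atm) above the separated molecules at ωB97M-V/def2-TZVP//B3LYP-D3(BJ)/def2-SVP in the gas phase proved 4.9 kcal/mol too low. The step as a whole comes with a -29.2 kcal/mol reaction energy in free energy (harmonic, 1 atm) between the separate, relaxed molecules of the two sides at ωB97M-V/def2-TZVP//B3LYP-D3(BJ)/def2-SVP in the gas phase.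

Next we look at the geometry. The transition state is endo, and its reacting atoms form a ring of six atoms. The optimised structure has C1-C5 measuring 2.23 Å at the transition state. The forecast of 2.18 Å for C1-C5 proved 0.05 Å too short, which counts as a hit. The other forming bond comes in with C9-C3 measuring 2.29 Å. The forecast of 2.38 Å for C9-C3 proved 0.09 Å too long, which counts as a hit. For scale, the path ends with C1-C5 measuring 1.55 Å at the product end of the path and C9-C3 measuring 1.56 Å.

One convention goes on the board for the last question. By bond order is meant the Wiberg bond order in the IAO basis, by charge the IAO charge, at B3LYP-D3(BJ)/def2-SVP. The saddle point has C1-C5 with a bond order of 0.34 at the transition state and C9-C3 with a bond order of 0.31. Inside partner A we read C8-C4 with a bond order of 1.34, C1-C8 with a bond order of 1.50 and C4-C9 with a bond order of 1.49. Partner B has C5-C3 with a bond order of 1.44. The calculation also has a synchronicity of 0.96 at the transition state. The path runs in one stage. On average the two forming bonds stand at 33% of their change in bond order at the transition state. The blind forecast that the transition state would be central does not hold: the saddle point is early.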